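Which bonds between the labelled atoms have to be made, and which change their order, in `CC[N+:1](=[CH2:8])[O-:7].COC(=O)[C:5]#[N:3]>>CC[N:1]1[CH2:8][N:3]=[C:5](C(=O)OC)[O:7]1`, and what is the difference in the barrier of this step between two kinds of calculation? The step drawn here, read from left to right, is a 1,3-dipolar cycloaddition of a nitrone to a nitrile.

Two bonds have to be made: C8-N3 and O7-C5. Two drawn multiple bonds give way to them: C8-N1 drops to a single bond, and N3-C5 drops from the triple bond of the cyano group to a double bond. Nothing is broken outright: every pair of atoms bonded in the reactants is still bonded in the product.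

One reactant, `CC[N+:1](=[CH2:8])[O-:7]`, is the nitrone. Its nitrogen N1 bears the ethyl group, is double-bonded to the methylene end C8, and carries O7 by a single bond. As drawn, N1 has a positive formal charge and O7 a negative one. C8 bears two hydrogens and nothing else beyond N1.

The other reactant, `COC(=O)[C:5]#[N:3]`, is methyl cyanoformate, the nitrile of the step. N3 is the terminal atom of its cyano group and bears no substituent, while C5 bears the ester group, whose carbonyl carbon carries a methoxy group. Of the two ways the ends can pair, the drawn one joins C8 to N3 and O7 to C5.

The product `CC[N:1]1[CH2:8][N:3]=[C:5](C(=O)OC)[O:7]1` holds one new five-membered ring. The formal charges of the nitrone are gone, C8 is a methylene linking two nitrogens, and C5 bears O7 beside the ester group.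

On geometries from B3LYP-D3(BJ)/def2-SVP throughout: electronic energies in the gas phase, with barriers from the separated molecules. From B3LYP/def2-SVP to B3LYP-D3(BJ)/def2-SVP this step's barrier goes from 11.1 kcal/mol to 5.0 kcal/mol: by -6.1 kcal/mol. Of its class 36 steps are computed alike: for them that move has a median of -6.6 kcal/mol, and eight of ten lie between -7.4 kcal/mol and -5.7 kcal/mol: this step lies inside that span. Add the class's median to a barrier at B3LYP/def2-SVP: in eight of ten or more of these steps the sum lay within 0.9 kcal/mol of the barrier at B3LYP-D3(BJ)/def2-SVP; on a next step of the class allow for as much. For this step the sum is 4.5 kcal/mol and the barrier at B3LYP-D3(BJ)/def2-SVP 5.0 kcal/mol: 0.5 kcal/mol apart, within the allowance; with nothing added the two barriers lie 6.1 kcal/mol apart; this step is itself among the 36 steps counted.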